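Here are your starting structures: the azide `N#CC[N:6]=[N+:7]=[N-:1]` and the alkene `CC(=O)N[C:5](C)=[CH2:3]`. Both paths begin from this same pair, and both close a ring of five atoms. What differs between them? Which end of the azide meets which end of the alkene.

Read the labels with me. N6 carries the cyanomethyl group, N1 is the terminal nitrogen, and N7 stands between them. On the alkene, C5 carries the methyl group and the acetylated nitrogen, while C3 is the methylene end.

On the substituted carbon at terminal nitrogen path, N1-C5 and N6-C3 form: `N#CC[N:6]=[N+:7]=[N-:1].CC(=O)N[C:5](C)=[CH2:3]>>CC(=O)N[C@@:5]1(C)[N:1]=[N:7][N:6](CC#N)[CH2:3]1`. Read round that ring and you pass C5, N1, N7, N6 and C3. On the substituted carbon at substituted nitrogen path, the pairing is swapped, and N6-C5 and N1-C3 form: `N#CC[N:6]=[N+:7]=[N-:1].CC(=O)N[C:5](C)=[CH2:3]>>CC(=O)N[C@@:5]1(C)[N:6](CC#N)[N:7]=[N:1][CH2:3]1`. Read round this ring and you pass C5, N6, N7, N1 and C3. On both paths, C3-C5 drops to a single bond, and so does N6-N7. Keep your eye on N6 as you go: on one path it meets C3, on the other C5.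

That leaves you three questions. How far has each new bond come at each transition state? How high is each barrier? And what can you say about the two transition states side by side?

Start with the bonds. By bond order is meant the Wiberg bond order in the IAO basis, at B3LYP-D3(BJ)/def2-SVP.

Take the terminal nitrogen path. In the optimised structure, N6-C3 at the transition state of the substituted carbon at terminal nitrogen path, 2.10 Å, is shorter than N1-C5, 2.21 Å. How far have these two bonds come? N6-C3 has made 38% of its change in bond order at the transition state of the substituted carbon at terminal nitrogen path, and N1-C5 has made 33% of its change in bond order.

Now turn to the substituted nitrogen path, where the reacting atoms again form a ring of five. Here the computed saddle point has this: N1-C3 at the transition state of the substituted carbon at substituted nitrogen path, 2.05 Å, is shorter than N6-C5, 2.29 Å. And the progress? N6-C5 has made 26% of its change in bond order at the transition state of the substituted carbon at substituted nitrogen path, and N1-C3 has made 42% of its change in bond order.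

Now for the energies. The level is ωB97M-V/def2-TZVP//B3LYP-D3(BJ)/def2-SVP in the gas phase and the energies are given in electronic energy, unless something else is named; a barrier is counted from the separated molecules. How high are the two barriers? Going from one path to the other, you find this: from the substituted carbon at substituted nitrogen path to the substituted carbon at terminal nitrogen path the barrier in electronic energy above the separated molecules at ωB97M-V/def2-TZVP//B3LYP-D3(BJ)/def2-SVP in the gas phase goes up by 3.7 kcal/mol, from 13.7 kcal/mol to 17.4 kcal/mol.

So what is the verdict? On these barriers, the substituted carbon at substituted nitrogen path is favoured over the substituted carbon at terminal nitrogen path, of the paths computed.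

Where do the two saddle points stand along their paths? The transition state is early in both paths.

And what about the two products, `CC(=O)N[C@]1(C)CN=NN1CC#N` and `CC(=O)N[C@]1(C)CN(CC#N)N=N1`? In the calculation, the reaction energy in electronic energy between the separate, relaxed molecules of the two sides at ωB97M-V/def2-TZVP//B3LYP-D3(BJ)/def2-SVP in the gas phase on the substituted carbon at substituted nitrogen path, -35.6 kcal/mol, and that on the substituted carbon at terminal nitrogen path, -35.5 kcal/mol, are about the same.

Take one more look at the two barriers: the barrier in electronic energy above the separated molecules at B3LYP-D3(BJ)/def2-SVP in the gas phase on the substituted carbon at terminal nitrogen path, 11.4 kcal/mol, is higher than that on the substituted carbon at substituted nitrogen path, 6.4 kcal/mol.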